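How high is the barrier when an iron hydride hands its hydrogen to a ketone? Turn to the drawing, which holds an iron dihydride complex and a spiro ketone, and you will find the answer taking shape there:

`C[C@@H]1OCC2(CCN(C)CC2)[C:2]1=[O:8].[FeH2:1]<-1<-2(<-[NH:6](CC[P:3]1(c1ccccc1)c1ccccc1)CC[P]2(c1ccccc1)c1ccccc1)<-[C-]#[O+]>>C[C@@H]1OCC2(CCN(C)CC2)[C@@H:2]1[O-:8].[FeH+:1]<-1<-2(<-[P:3](c3ccccc3)(c3ccccc3)CC[NH:6]2CC[P]1(c1ccccc1)c1ccccc1)<-[C-]#[O+]`

What happens here is the shift of a hydride from a pincer complex of iron to a carbonyl group, as far as the ion pair. An arrow in the drawing is a bond whose two electrons come from the ligand. OrbMol v2 (a neural network potential) produced the energies and coordinates. The two drawn molecules form one complex at the start. What sits on the metal? At the start Fe1 holds carbon monoxide and an amine pincer with two diphenylphosphino arms, and H1a and H1b complete the set. Look next at N6, which carries H6, and then at the partner, where C2 bears O8. That carbon belongs to a ring with a ring oxygen, a carbon bearing a methyl group and a spiro carbon, which is shared with a piperidine ring whose nitrogen carries a methyl group. Which bonds change? As drawn, C2-H1b forms, and Fe1-H1b breaks.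

The forecaster had the structures, the type of step, the method and a remark on the start, but no number. It reasoned that the hydrides on iron, lying opposite each other, pushed hard on one another, and that the phosphine arms added donation, leaving H1b hydridic and ready to go despite some pull from the carbon monoxide. It judged the ketone somewhat activated by the ring oxygen, though the flanking carbons crowded C2. It pictured O8 hydrogen bonded to H6 as the ketone came in, an outer-sphere path that needed no vacant site on the metal. Separating charge in the gas phase looked costly, but the forecaster reckoned that the alkoxide stayed tied to H6 and near the cationic iron, while H1a supported the cation left behind. The lost carbonyl pi bond and iron-hydrogen bond seemed only partly repaid, which pointed to a mildly uphill step. From this it judged the barrier low to moderate and placed the saddle point a little late, near the product in energy.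

OrbMol v2 aims to copy ωB97M-V/def2-TZVPD; a small network trained at this level on like steps corrected its electronic energies. The complex was taken as a singlet throughout. Gas-phase electronic energy is meant, counted from the starting form. Your answer is now in reach: the path passes over a saddle point 9.8 kcal/mol above the start. Only one starting arrangement and conformer of the partners was followed. Counted from the start, the final form is 6.1 kcal/mol higher. The electronic energies hold no zero-point energy, and a hydrogen moves in this step.

Where is H1b in transit? C2-H1b comes to 1.62 Å at the top, and Fe1-H1b is 1.65 Å at the top. What holds the ketone oxygen? At the top O8···H6 stands at 1.88 Å, and N6-H6 reads 1.03 Å at the top. O8-C2 is 1.25 Å at the top. Fe1-H1a is 1.54 Å at the top. Fe1-N6 reads 2.08 Å at the top, and Fe1-P3 comes to 2.21 Å at the top. No bond lengths are given for the start and the end, as too few were checked. What becomes of the ions at the finish? At the end H6 is still on N6 and holds O8, and the two ions lie together as a pair. Though it is not drawn, at the end H1b is still held by Fe1 as well.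

How did the forecast fare? The forecast of 11.5 kcal/mol for the barrier lay 1.7 kcal/mol too high, and on the end minus the start the forecaster gave 6.0 kcal/mol, which is 0.1 kcal/mol too low. For C2-H1b at the saddle point the forecast came to 1.58 Å, 0.04 Å too short, and on Fe1-H1b at the saddle point the forecaster gave 1.72 Å, which is 0.07 Å too long.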